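`C[C@H]1C[C@@H]2OC(=O)[C@H](C)[C@H]2CC=C1CC[C:6](C)=[O:3].[FeH2:7]<-1<-2(<-[NH:4](CC[P:8]2(C(C)C)C(C)C)CC[P]1(C(C)C)C(C)C)<-[C-]#[O+]`

The ketone you asked about has C6 bonded to O3 and to a methyl group, and a chain of two methylene groups ties C6 to an alkene carbon of a seven-membered ring, which is fused to a five-membered lactone; the drawing shows it bonded to nothing on the iron. Here is the step: `C[C@H]1C[C@@H]2OC(=O)[C@H](C)[C@H]2CC=C1CC[C:6](C)=[O:3].[FeH2:7]<-1<-2(<-[NH:4](CC[P:8]2(C(C)C)C(C)C)CC[P]1(C(C)C)C(C)C)<-[C-]#[O+]>>C[C@H]1C[C@@H]2OC(=O)[C@H](C)[C@H]2CC=C1CC[C@H:6](C)[O-:3].[FeH+:7]<-1<-2(<-[C-]#[O+])<-[P](CC[NH:4]1CC[P:8]2(C(C)C)C(C)C)(C(C)C)C(C)C`. The step is the shift of a hydride from a pincer complex of iron to a carbonyl group, as far as the ion pair. The ligands on Fe7 at the start include carbon monoxide and an amine pincer with two diisopropylphosphino arms. H7a and H7b are both bonded to Fe7, and H4 is bonded to N4. Both energies and geometries were taken from a neural network potential named OrbMol v2. The two molecules form one complex at the start. As the drawing has it, C6-H7b forms while Fe7-H7b breaks.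

The forecaster had the structures, the type of step, the method and a remark on the start, and no number. The forecaster placed H7b opposite H7a on an electron-rich iron centre, and reasoned that the hydride across from it loosened Fe7-H7b and left H7b ready to depart with its electrons. It took H4 on N4 to reach toward O3 and hold the ketone in place, with no need for the ketone to sit on iron. It judged the ketone a moderate acceptor, with only a methyl and a chain beside C6, and treated the lactone and the ring alkene as spectators. Separating charge in the gas phase counted as a cost, but the distance was short, and H4 and the cationic iron both held the new alkoxide on O3, so it settled on a modest barrier. The ion pair, it thought, lay only slightly above the start, with the attraction inside the pair repaying most of the lost iron-hydride bond and carbonyl pi bond. For a mildly uphill step, it expected a somewhat late saddle point, with C6-H7b already fairly short and Fe7-H7b stretched only a little.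

Here is what the calculation found. OrbMol v2 imitates ωB97M-V/def2-TZVPD, and a small network taught at that level on similar steps corrected its electronic energies. The complex was taken as a singlet throughout. Barriers count from the first minimum, as gas-phase electronic energy. The step needs a climb of 12.1 kcal/mol to the saddle point. Only one starting conformer and arrangement of the partners was followed. On the barrier the forecaster said 11.0 kcal/mol, which is 1.1 kcal/mol too low. The end lies 9.4 kcal/mol above the start. The guess of 4.0 kcal/mol for the end minus the start turned out 5.4 kcal/mol too low. In one direction, forward or back, the barrier is near the error of the method. Electronic energies contain no zero-point energy, and a hydrogen moves in this step.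

C6-H7b measures 1.60 Å at the transition state. The guess for C6-H7b at the saddle, 1.62 Å, turned out 0.02 Å too long. At the saddle point Fe7-H7b reads 1.68 Å. The forecast of 1.68 Å for Fe7-H7b at the saddle met the computed value. O3···H4 is 1.88 Å at the saddle, and N4-H4 is 1.03 Å in the transition state. O3-C6 reads 1.26 Å at the transition state. For the other ligands on the metal, Fe7-H7a is 1.52 Å in the transition state, and Fe7-P8 is 2.21 Å at the saddle point. At the transition state Fe7-N4 reads 2.07 Å. The step ends at an ion pair, in which O3 is held by H4 on N4. Though it is not drawn, at the end H7b is still held by Fe7 as well. No bond lengths are given for the start and the end, as too few were checked.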